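Let us take this one slowly, starting from the drawing alone. The reactant is `O[c:8]1o[cH:1][c:9](O)[c:5]1O`, a five-membered ring made of one oxygen and four carbons. Look at what sits on the reacting atoms. C8 carries a hydroxyl group and is bonded to the ring oxygen. C1 is bonded to the same ring oxygen and carries only a hydrogen. C9 and C5, the two carbons opposite the oxygen, each carry a hydroxyl group. So three of the four ring carbons bear a hydroxyl group, and C1 is the odd one out.

Now the product, `O[C@:8]12O[C@H:1]1[C:9](O)=[C:5]2O`. What is new in it? C8-C1 forms, a bond straight across the ring between the two carbons that flank the oxygen. C8, C1 and the ring oxygen then make a ring of three atoms, and C8, C1, C9 and C5 make a ring of four, the two rings sharing the new bond. The double bonds have to move as well. C8-C5 drops to a single bond. C9-C1 drops to a single bond. C5-C9 rises to a double bond, with a hydroxyl group at each of its ends.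

That leaves you with questions the drawing does not answer. How long is the gap between C8 and C1 at different places on the way? How high is the energy there? Where does the transition state lie, and how high is the barrier?

To follow a bond as it closes, you need a measure for it: bond orders are Wiberg bond orders in the IAO basis and charges are IAO charges. You also need a convention for the energies: the level is B3LYP-D3(BJ)/def2-SVP in the gas phase and the energies are given in electronic energy, unless something else is named; a barrier is counted from the minimum at the reactant end of the path.

Start at the reactant end and keep your eye on the two carbons beside the ring oxygen. What does the molecule show there? The calculation finds that 4% into the stretch of the path in which the bonds change, the electronic energy at B3LYP-D3(BJ)/def2-SVP in the gas phase stands at 77.4 kcal/mol above the minimum at the reactant end of the path; C8-C1 is 2.06 Å long (bond order 0.19).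

Does the route pause anywhere, at an intermediate? According to the calculation, the path has a single stage.

Next, look for the top. Where is it? On this path the transition state comes at 31% of the stretch of the path in which the bonds change. And how is that place to be judged against the bond changes themselves? Here the calculation says that judged by how far the bond changes have come, the transition state is early.

Now go past the top toward the bicyclic product and look again at the same pair of carbons, which by now are closing the ring of three atoms with the oxygen. What are the distance, the bond order and the energy on that side? The calculation finds that 72% into the stretch of the path in which the bonds change, the electronic energy at B3LYP-D3(BJ)/def2-SVP in the gas phase stands at 71.2 kcal/mol above the minimum at the reactant end of the path; C8-C1 is 1.62 Å long (bond order 0.77).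

You now have one point on each side of the top, and you can set them next to each other for yourself.

One question is still open: how high is the top itself? For the path you have just walked, the calculation gives a barrier of 80.1 kcal/mol in electronic energy above the minimum at the reactant end of the path at B3LYP-D3(BJ)/def2-SVP in the gas phase. Beside it, on the same geometries, the calculation gives a barrier of 77.6 kcal/mol in electronic energy above the minimum at the reactant end of the path at ωB97M-V/def2-TZVP//B3LYP-D3(BJ)/def2-SVP in the gas phase.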